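`Cl[C:5]#[N+:2][O-:8].FC(F)(F)[N:7]=[CH2:9]>>FC(F)(F)[N:7]1[C:5](Cl)=[N:2][O:8][CH2:9]1`

`C[C:5]#[N+:2][O-:8].FC(F)(F)[N:7]=[CH2:9]>>C[C:5]1=[N:2][O:8][CH2:9][N:7]1C(F)(F)F`

Read from left to right, both reactions drawn here are of one class: each is a 1,3-dipolar cycloaddition of a nitrile oxide to an imine.

One group separates the two structures: the chloro member has a chlorine atom on C5 of the nitrile oxide, and the methyl member has a methyl group in that spot. Everything else in the drawings is common to both. The nitrile oxide is a three-atom unit: C5 is triple-bonded to N2, N2 carries the positive charge, and O8, bonded to N2, carries the negative one. Its partner is the same imine in both reactions: a methylene end, C9, double-bonded to N7, and N7 bears a trifluoromethyl group. Two bonds form, C5-N7 and O8-C9. No bond breaks as drawn. C5-N2 is drawn triple on the left and double on the right, and N7-C9 drops to a single bond. The changed group stands directly on C5, an atom that gains a bond to N7. Each product is a ring of five atoms, running N7, C5, N2, O8, C9 and back to N7. N7 keeps its trifluoromethyl group in both rings. The chloro member's product has chlorine on C5, and the methyl member's product has a methyl group there.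

The geometries come from B3LYP-D3(BJ)/def2-SVP for both levels; a gap is called only where it is larger than 1.0 kcal/mol; every barrier below is an electronic energy in the gas phase; both members' barriers are counted from the separated molecules. The chloro member comes to a barrier of 3.6 kcal/mol at B3LYP-D3(BJ)/def2-SVP, the methyl member to one of 5.0 kcal/mol: the chloro member has the lower barrier, by 1.4 kcal/mol. At B3LYP-D3(BJ)/def2-TZVP, the chloro member has a barrier of 6.2 kcal/mol and the methyl member one of 8.1 kcal/mol; the gap is 1.9 kcal/mol, and the lower barrier is the chloro member's. The change from B3LYP-D3(BJ)/def2-SVP to B3LYP-D3(BJ)/def2-TZVP moves the chloro member's barrier by +2.6 kcal/mol and the methyl member's by +3.1 kcal/mol: the gap (the methyl member's barrier less the chloro member's) goes from +1.4 kcal/mol to +1.9 kcal/mol and so moves by 0.5 kcal/mol. For the 70 pairs counted in this class, which 61 reactions make up, the sizes of the moves have these medians: 3.1 kcal/mol for a barrier, 0.6 kcal/mol for a gap; for eight of ten gaps the move is 1.1 kcal/mol or less; among the 59 pairs with a called gap at B3LYP-D3(BJ)/def2-SVP the order is the same at B3LYP-D3(BJ)/def2-TZVP for 51, the other way round for none and too close to call for 8; this pair is among those counted. If a further pair of this class is in question, the gap at B3LYP-D3(BJ)/def2-TZVP is usually found within 1.1 kcal/mol of the gap at B3LYP-D3(BJ)/def2-SVP; a barrier by itself moves by 3.1 kcal/mol in the median, at least twice as far as a gap (0.6 kcal/mol); these numbers leave aside how near either level comes to the truth. This pair's gap moves by 0.5 kcal/mol, within the allowance of 1.1 kcal/mol; the pair's order holds: the chloro member has the lower barrier at B3LYP-D3(BJ)/def2-SVP and at B3LYP-D3(BJ)/def2-TZVP.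

How often such an estimate holds was counted on some computed cases of the class; for further cases it may hold less often.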